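`CC(C)(C)[CH:2]=[N+:7]=[N-:3].N#CC[C:6]#[CH:9]>>CC(C)(C)[C@@H:2]1[N:7]=[N:3][CH:9]=[C:6]1CC#N`

`[CH2:2]=[N+:7]=[N-:3].N#CC[C:6]#[CH:9]>>N#CC[C:6]1=[CH:9][N:3]=[N:7][CH2:2]1`

The two reactions drawn here belong to one class: read from left to right, each is a 1,3-dipolar cycloaddition of a diazo compound to an alkyne.

The single change between the two structures is the group on C2: the tert-butyl member carries a tert-butyl group on that carbon, the hydrogen member a hydrogen atom. C2 is an atom that gains a bond, and the varied group is attached directly to it. Each diazo compound is the chain C2, N7, N3, with a formal positive charge on the central N7 and a formal negative charge on the terminal N3. The partner is the same molecule in both members: an alkyne whose C9 end bears a hydrogen atom and whose C6 end bears a methylene carbon joined to a cyano group. In both members two bonds form, C2-C6 and N3-C9, and these close the chain onto the alkyne. No bond is drawn as breaking outright: C2-N7 drops to a single bond, and C6-C9 drops from a triple to a double bond. Each product is a five-membered ring of C2, N7, N3, C9 and C6, with a nitrogen-nitrogen double bond between N7 and N3, a carbon-carbon double bond between C9 and C6, and the cyanomethyl group on C6. In the tert-butyl member's product C2 bears a hydrogen atom and the tert-butyl group and is drawn with a defined configuration; in the hydrogen member's product C2 is a methylene carbon.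

The barriers are given in electronic energy, all of them at B3LYP-D3(BJ)/def2-SVP; which barrier is the lower is said only for gaps over 1.0 kcal/mol; no structure is optimised anew in the solvent model: the geometries are the gas-phase ones; either member's barrier starts from the separated molecules. In the gas phase the calculation gives 8.9 kcal/mol for the tert-butyl member and 11.5 kcal/mol for the hydrogen member; the tert-butyl member's is the lower by 2.6 kcal/mol. The tert-butyl member comes to a barrier of 10.3 kcal/mol in a conductor-like polarizable continuum model of toluene, the hydrogen member to one of 12.7 kcal/mol; the tert-butyl member's is the lower by 2.4 kcal/mol. Set against the gas phase, the conductor-like model of toluene moves the tert-butyl member's barrier by +1.4 kcal/mol and the hydrogen member's by +1.2 kcal/mol: the gap (the hydrogen member's barrier less the tert-butyl member's) goes from +2.6 kcal/mol to +2.4 kcal/mol and so moves by 0.2 kcal/mol. Taking the counted pairs of the class together, 326 pairs of 312 reactions, a barrier's move has a median size of 0.9 kcal/mol, a gap's move one of 0.3 kcal/mol, and eight of ten gaps move by no more than 0.7 kcal/mol; the order that is called in the gas phase, in 225 pairs, stands in the conductor-like model of toluene in 211, is turned round in none and is too close to call in 14; the count takes in this pair too. For a further pair of this class, the gap in the conductor-like model of toluene is estimated as the gap in the gas phase, plus or minus 0.7 kcal/mol in eight cases of ten; against a gap's 0.3 kcal/mol, a barrier's own median move is 0.9 kcal/mol: twice as much or more; these numbers leave aside how near the continuum model comes to the truth. Here the gap moves by 0.2 kcal/mol, which is within the allowance of 0.7 kcal/mol; the order of the two holds, with the tert-butyl member the lower in the gas phase as in the conductor-like model of toluene.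

How often such an estimate holds was counted on some computed cases of the class; for further cases it may hold less often.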